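The reaction as drawn is `CC(C)(C)O[C:3]1=[CH:4][S:2][C@H:5]1C>>CC(C)(C)O/[C:3](=[CH:5]\C)[CH:4]=[S:2]`, and its left side places the groups: a tert-butoxy group sits on C3 through its oxygen, a methyl group and one hydrogen sit on C5, and one hydrogen sits on C4. As drawn, from left to right, this step is a four-electron ring opening of a 2H-thiete. The reactant `C[C@@H:5]1[S:2][CH:4]=[C:3]1OC(C)(C)C` is a four-membered ring of S2, C4, C3 and C5, in which sulfur is bonded to both C4 and C5, and C5 is a stereocentre. The product `C/[CH:5]=[C:3](/[CH:4]=[S:2])OC(C)(C)C` is an open-chain thioaldehyde, with S2 at the end of the chain and C4 as the thiocarbonyl carbon. The S2-C5 bond breaks, which opens the ring. S2-C4 rises to a double bond. C3-C5 rises to a double bond, and C4-C3 drops to a single bond. The stereocentre at C5 is gone in the product, where C5 is an alkene carbon bearing the methyl group and one hydrogen. Across the C3-C5 double bond as drawn, that methyl group stands cis to the oxygen on C3. No structure was relaxed in a solvent model: each such model acts on the gas-phase geometries as they are; the barriers told here are electronic energies, all at B3LYP-D3(BJ)/def2-SVP; as its zero a barrier has the reactant at its lowest located minimum. This step has a barrier of 22.7 kcal/mol in the gas phase and one of 22.2 kcal/mol in a conductor-like polarizable continuum model of toluene: a change of -0.5 kcal/mol. Across the 106 steps counted in this class, the same change of medium shifts the barrier by -0.6 kcal/mol in the median, and by -1.1 kcal/mol to -0.1 kcal/mol in eight of ten; this step, itself counted, lies within that span. For a further step that belongs to this class, take 0.6 kcal/mol off its barrier in the gas phase to estimate the one in the conductor-like model of toluene, in most cases within 0.5 kcal/mol, the span's greatest distance from the median; no error of a continuum model is in that margin, only the spread of the shift; more than half of the median shift is margin here (0.5 kcal/mol of 0.6 kcal/mol): the direction carries to a further step, the size much less so. This step's barrier by the rule is 22.7 kcal/mol less 0.6 kcal/mol, which is 22.1 kcal/mol, beside 22.2 kcal/mol computed in the conductor-like model of toluene, and that leaves 0.1 kcal/mol, inside the margin; had nothing been taken off, 0.5 kcal/mol would lie between the two.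

How often such an estimate holds was counted on some computed cases of the class; for further cases it may hold less often.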